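`CCC[C@:1]1(C)[CH2:4][O:7][C:9]1=O`

Note to self: start from the drawing, before any numbers. C1 is a quaternary carbon. It carries a propyl group and a methyl group, and its other two neighbours are the ring methylene C4 and the carbonyl carbon C9. O7 links C4 to C9, and C9 also bears the carbonyl oxygen outside the ring. The lactone ring has four atoms. C1 is drawn as a stereocentre, and the propyl and methyl groups stay on that carbon in the ketene.

The reaction as drawn: `CCC[C@:1]1(C)[CH2:4][O:7][C:9]1=O>>CCC[C:1](C)=[C:9]=O.[CH2:4]=[O:7]`.

The step drawn here, read from left to right, is a [2+2] cycloreversion of a beta-lactone to a ketene and a carbonyl compound.

Reading the atoms across the arrow: C1-C4 breaks and O7-C9 breaks. C1-C9 is single in the ring and double in the ketene `CCCC(C)=C=O`. C4-O7 is single in the ring and double in formaldehyde `C=O`.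

What should happen, going by the structures alone? The forecaster reasoned that the forward closure of a ketene with a carbonyl compound would begin with the carbonyl oxygen attacking the central ketene carbon. Run backward, C1-C4 should loosen first and O7-C9 should give way last. The forecaster reasoned that stretching C1-C4 would put enolate-like character on C1 and C9. It thought that C4 and O7 would take on oxocarbenium character. The forecaster judged that the alkyl groups and the ring oxygen could both tolerate that polar arrangement. O7-C9 should go only once C1-C4 was essentially gone, so the path should run through two distinguishable stages under a single transition state. The forecaster argued that two bonds would be lost and that the products would lie above the lactone in energy. It guessed a height for the barrier from those two points. The forecaster also expected a late transition state because the step should be strongly uphill.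

Now the path, from the lactone end onward. For every number from here on, energies are given in electronic energy at B3LYP-D3(BJ)/def2-SVP in the gas phase, unless something else is named, and a barrier is counted from the minimum at the reactant end of the path. The charges are IAO charges and the bond orders are of Wiberg's kind, in the IAO basis.

To read a point of the path, I take its place in the stretch, then its energy, then each breaking bond with its length and order. The two ring bonds to watch are C1-C4 and O7-C9.

3% into the stretch of the path in which the bonds change, the electronic energy at B3LYP-D3(BJ)/def2-SVP in the gas phase stands at 14.6 kcal/mol above the minimum at the reactant end of the path; C1-C4 is 1.58 Å long (bond order 0.94), O7-C9 is 1.38 Å long (0.99).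

Next stop is the top of the climb. Where does the transition state lie?

The transition state comes at 69% of the stretch of the path in which the bonds change.

Same two ring bonds again, now at the saddle point.

69% into the stretch of the path in which the bonds change, the electronic energy at B3LYP-D3(BJ)/def2-SVP in the gas phase stands at 59.0 kcal/mol above the minimum at the reactant end of the path; C1-C4 is 2.16 Å long (bond order 0.36), O7-C9 is 1.99 Å long (0.29).

The point at 69% of that stretch is not the path's end: its energy stands 26.6 kcal/mol above the minimum at the product end of the path.

The calculation gives a reaction energy of 32.4 kcal/mol in electronic energy between the minima at the two ends of the path at B3LYP-D3(BJ)/def2-SVP in the gas phase.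

How high is the climb to the saddle point? The saddle point comes with a barrier of 59.0 kcal/mol in electronic energy above the minimum at the reactant end of the path at B3LYP-D3(BJ)/def2-SVP in the gas phase. Beside it stands a barrier of 62.5 kcal/mol in electronic energy above the minimum at the reactant end of the path at ωB97M-V/def2-TZVP//B3LYP-D3(BJ)/def2-SVP in the gas phase.

On the height, the blind forecast of 52.0 kcal/mol for the barrier in electronic energy above the minimum at the reactant end of the path at B3LYP-D3(BJ)/def2-SVP in the gas phase lies 7.0 kcal/mol under the calculated value.

For the place of the saddle point on the path, the blind forecast that the transition state would be late holds: judged by how far the bond changes have come, the transition state is late.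

The forecast that the path would run in two stages does not hold: the path runs in one stage.

Do the two ring bonds change together or one after the other? Each has its own midpoint to look up. C1-C4 is half changed at 60% of the stretch of the path in which the bonds change. O7-C9 is half changed at 55% of that stretch.

The blind forecast that C1-C4 would change before O7-C9 along the path stays open: the calculation does not settle it.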